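Start with what is drawn. The boron reagent is `CO/[CH:5]=[CH:8]/[CH2:7][B:4](OC)OC`, and its partner is formaldehyde, `[CH2:9]=[O:6]`. B4 carries two methoxy groups and is bonded to the methylene carbon C7. C7 is joined to C8, and C8 is doubly bonded to C5, which bears a methoxy group of its own. The aldehyde offers only C9 and O6, with nothing but hydrogens on the carbon.

The product is `CO[C@@H:5]([CH:8]=[CH2:7])[CH2:9][O:6][B:4](OC)OC`. Comparing the two sides gives the bookkeeping. C5-C9 forms and B4-O6 forms, while C7-B4 breaks. C8-C7 rises to a double bond, C5-C8 drops to a single bond, and O6-C9 drops to a single bond. The boron ends up on oxygen, the alkene has moved over by one position, and C5 has become a stereocentre that holds the methoxy group, the vinyl group and the new carbon. The six reacting atoms B4, O6, C9, C5, C8 and C7 close a ring of six atoms at the transition state, and the optimised structure has it as a boat.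

That leaves several things open. Do the boron-oxygen bond and the carbon-carbon bond come in at the same pace? When does boron let go of its carbon? Where on the way does the top of the hill lie, and how high is it?

Two conventions are needed for the walk along the path: unless something else is named, an energy here is an electronic energy at B3LYP-D3(BJ)/def2-SVP in the gas phase, and a barrier is counted from the complex of the two partners; and bond orders are Wiberg bond orders in the IAO basis and charges are IAO charges.

The place to look on the way up is the aldehyde oxygen next to boron, set against the gap between the two carbons that must join. In the calculation, at 49% of the stretch of the path in which the bonds change the electronic energy at B3LYP-D3(BJ)/def2-SVP in the gas phase is 12.5 kcal/mol above the complex of the two partners, with C5-C9 at 2.33 Å (bond order 0.22), B4-O6 at 1.61 Å (0.61), C7-B4 at 1.72 Å (0.74).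

Where is the summit from there? The computed path says that the transition state lies at 60% of the stretch of the path in which the bonds change. The height of that summit comes out as a 13.4 kcal/mol barrier in electronic energy above the complex of the two partners at B3LYP-D3(BJ)/def2-SVP in the gas phase. On the same geometries, the second method gives a 17.0 kcal/mol barrier in electronic energy above the complex of the two partners at ωB97M-V/def2-TZVP//B3LYP-D3(BJ)/def2-SVP in the gas phase.

Now the question of sequence for the two new bonds. Followed over the whole stretch, along the path C5-C9 lags behind B4-O6. For the old bond to boron against the new one, along the path B4-O6 changes before C7-B4. As for the carbon-carbon bond and the departure of boron, along the path C5-C9 and C7-B4 change together.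

What remains is the product end, where the things to check are the new carbon-carbon distance, the boron-oxygen bond and the separation of boron from its former carbon. Close to the end, at 98% of the stretch of the path in which the bonds change the electronic energy at B3LYP-D3(BJ)/def2-SVP in the gas phase is 14.3 kcal/mol below the complex of the two partners, with C5-C9 at 1.61 Å (bond order 0.91), B4-O6 at 1.38 Å (1.07), C7-B4 at 2.39 Å (0.09).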